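The bonds to be made and broken are read from `C[S@+:4]([CH2-:5])[CH2:8][CH2:2]c1ccc(Cl)cc1>>C[S:4][CH3:5].Clc1ccc([CH:2]=[CH2:8])cc1`: H2-C5 forms, while H2-C2 and C8-S4 break.

As drawn, from left to right, this step is an alpha',beta elimination of a free sulfonium ylide over five centres, the ylide carbon taking the beta hydrogen, giving an alkene and a sulfide.

The reactant, `[CH2-:5][S@@+:4](C)[CH2:8][CH2:2]c1ccc(Cl)cc1`, is a neutral molecule that carries two formal charges: a positive one on the sulfur S4 and a negative one on the methylene carbon C5. S4 holds three different carbon groups: a methyl group, C5 and the methylene carbon C8, and it is drawn with a defined configuration. C8 is joined to C2, a methylene carbon bearing the para-chlorophenyl group and two hydrogens, one of which is H2. The product side has two separate molecules, and neither carries a formal charge. One is dimethyl sulfide, `C[S:4][CH3:5]`. Its sulfur is S4, bound to two methyl groups, and one of these is C5 with the former H2 on it. The two carbon partners of S4 are alike here, and the sulfur is no longer a stereocentre. The other product is para-chlorostyrene, `[CH2:8]=[CH:2]c1ccc(Cl)cc1`, the alkene of the step. C2-C8 rises to a double bond. C8 is its terminal methylene end, and C2 bears the aryl ring and a single hydrogen.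

A reaction energy is the difference between the separate, relaxed molecules of the two sides; the comparison is of electronic energies in the gas phase; only the level of the energy changes: the geometries are those of B3LYP-D3(BJ)/def2-SVP.

From B3LYP-D3(BJ)/def2-SVP to ωB97M-V/def2-TZVP this step's reaction energy goes from -33.9 kcal/mol to -29.0 kcal/mol: a shift of +4.9 kcal/mol.

For this class (50 counted steps), the median shift is +3.0 kcal/mol, with eight of ten between +0.4 kcal/mol and +4.4 kcal/mol; this step, one of those counted, lies over that span.

Given a further step of the class, its reaction energy at B3LYP-D3(BJ)/def2-SVP plus 3.0 kcal/mol stands for the one at ωB97M-V/def2-TZVP, usually to within 2.6 kcal/mol, that span's farthest reach from its median; that margin is on the change of level alone.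

For this step the rule yields -33.9 kcal/mol plus 3.0 kcal/mol, that is -30.9 kcal/mol; the value computed at ωB97M-V/def2-TZVP is -29.0 kcal/mol; the difference, 1.9 kcal/mol, is inside the margin; since the margin is the span's longer side, a step beyond the end nearer the median can still lie inside it.

How often such an estimate holds was counted on some computed cases of the class; for further cases it may hold less often.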